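`C/[N:8]=[C:3](/C)[C:5](O)=[CH2:9].O=[CH:4]O`

Start with what sits on the reacting atoms, because you can read all of it straight off the drawing. In the one molecule, N8 carries a methyl group and a double bond to C3. C3 carries a second methyl group, C5 next to it carries a hydroxyl group, and C9 is a bare methylene end on C5. In the other molecule, C4 carries a carbonyl oxygen, a hydroxyl group and the hydrogen H4. Here is the reaction you are going to run in your head: `C/[N:8]=[C:3](/C)[C:5](O)=[CH2:9].O=[CH:4]O>>C[N:8]([C:4](=O)O)/[C:3](C)=[C:5](/O)[CH3:9]`.

What must happen? C9-H4 forms, N8-C4 forms and C4-H4 breaks. As drawn, N8-C3 drops to a single bond, C3-C5 rises to a double bond and C9-C5 drops to a single bond. The reacting atoms form a ring of six atoms at the transition state.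

What should you expect from these structures alone? The forecaster reasoned that the lone pair on N8 would attack the carbonyl carbon C4. It reasoned that H4 would come loose only when N8-C4 had developed. The forecaster concluded that N8-C4 should change before C9-H4. The path should then run in two stages through one transition state. The forecaster judged hydrogen transfer from a formyl carbon to be costly, and it expected a costly climb. It expected a central transition state.

Now for the calculation: barriers are counted from the complex of the two partners; unless something else is named they are given in electronic energy, in the gas phase, at B3LYP-D3(BJ)/def2-SVP. The charges are IAO charges and the bond orders are of Wiberg's kind, in the IAO basis.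

Where does the transition state lie? The transition state lies at 45% of the stretch of the path in which the bonds change. The blind forecast that the transition state would be central holds: judged by how far the bond changes have come, the transition state is central.

How high is that pass? The calculation gives a 58.3 kcal/mol barrier in electronic energy above the complex of the two partners at B3LYP-D3(BJ)/def2-SVP in the gas phase. Beside it stands a 62.1 kcal/mol barrier in electronic energy above the complex of the two partners at ωB97M-V/def2-TZVP//B3LYP-D3(BJ)/def2-SVP in the gas phase. The blind forecast of 36.0 kcal/mol for the barrier in electronic energy above the complex of the two partners at B3LYP-D3(BJ)/def2-SVP in the gas phase was 22.3 kcal/mol too low.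

Now keep your eye on C9-H4, N8-C4 and C4-H4: 50% into the stretch of the path in which the bonds change, the electronic energy at B3LYP-D3(BJ)/def2-SVP in the gas phase stands at 56.4 kcal/mol above the complex of the two partners; C9-H4 is 1.30 Å long (bond order 0.59), N8-C4 is 1.98 Å long (0.46), C4-H4 is 1.48 Å long (0.33).

Do the bonds change together or one after the other? The blind forecast that the path would run in two stages does not hold: along the path the bonds change in one stage. Bond by bond, C4-H4 reaches half of its change at 46% of the stretch of the path in which the bonds change; C9-H4 reaches half of its change at 47% of that stretch; N8-C4 reaches half of its change at 57% of that stretch. As to the sequence, the blind forecast that N8-C4 would change before C9-H4 along the path is one that the numbers lean against: they put C9-H4 ahead, though not by enough on every measure for a firm call.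

Then take N8-C4 and C9-H4 once more, with C4-H4 beside them: 98% into the stretch of the path in which the bonds change, the electronic energy at B3LYP-D3(BJ)/def2-SVP in the gas phase stands at 3.7 kcal/mol above the complex of the two partners; C9-H4 is 1.10 Å long (bond order 0.93), N8-C4 is 1.54 Å long (1.02), C4-H4 is 2.08 Å long (0.02). The point at 98% of that stretch is not the path's end: its energy stands 27.6 kcal/mol above the minimum at the product end of the path. The step has a reaction energy in electronic energy between the minima at the two ends of the path at B3LYP-D3(BJ)/def2-SVP in the gas phase that comes to -23.9 kcal/mol.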